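`C[N:5]=[C:8]=Nc1ccco1.C[C:4](=[O:2])[OH:6]`

N5-H6 and C8-O2 are the bonds to be made and O6-H6 is the bond to be broken in `C[N:5]=[C:8]=Nc1ccco1.C[C:4](=[O:2])[OH:6]>>C[NH:5]/[C:8](=N/c1ccco1)[O:2][C:4](C)=[O:6]`. The step drawn here, read from left to right, is an addition of a carboxylic acid to a carbodiimide over a ring of six, giving the O-acylisourea. The left side holds two molecules. In the carbodiimide, the central carbon C8 is doubly bonded to two nitrogens: N5, which bears a methyl group, and an unlabelled nitrogen, which bears a furan ring at the ring carbon next to the ring oxygen. The second molecule is acetic acid, in which C4 bears a methyl group, the doubly bonded oxygen O2 and the hydroxyl oxygen O6, with H6 on O6. The right side holds one molecule, built from all the atoms of those two. H6 leaves O6 and passes to N5, which now bears the former H6, the methyl group and C8. N5-C8 drops to a single bond. O2 is the oxygen that binds to C8, and it bridges C8 and C4 in the product. O2-C4 drops to a single bond. C4-O6 rises to a double bond, and O6 is the carbonyl oxygen of the product's acetyl group. In the product, C8 has three neighbours: N5, O2 and the nitrogen bearing the furan ring, with a double bond to that nitrogen. The comparison is of electronic energies in the gas phase; a reaction energy is the difference between the separate, relaxed molecules of the two sides; the geometries come from B3LYP-D3(BJ)/def2-SVP and stay the same at both levels. For this step the calculation gives a reaction energy of -19.3 kcal/mol at M06-2X/def2-TZVP and of -20.3 kcal/mol at ωB97M-V/def2-TZVP; that is a shift of -1.0 kcal/mol. Over 49 counted steps of this class, the shift has a median of -1.0 kcal/mol, eight of ten from -1.3 kcal/mol to -0.8 kcal/mol; this step is among those counted and lies inside that span. Given a further step of the class, take 1.0 kcal/mol off its reaction energy at M06-2X/def2-TZVP to estimate the one at ωB97M-V/def2-TZVP, usually to within 0.3 kcal/mol (how far that span reaches from its median); the margin is on the shift between the two levels alone, not on how accurate either level is. On this step -19.3 kcal/mol less 1.0 kcal/mol gives -20.3 kcal/mol, which is the value computed at ωB97M-V/def2-TZVP to the tenth.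

How often such an estimate holds was counted on some computed cases of the class; for further cases it may hold less often.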